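We begin with what stays put on both sides of the step: the bicyclic frame of the ketone, the methylanilino group at its bridgehead, and everything on the manganese except the hydride. The partners are a bicyclic ketone and a manganese hydride pincer complex: `CN(c1ccccc1)[C@]12CCC[C@H](C1)C[C:3](=[O:5])C2.[MnH:1]<-1<-2(<-[C-]#[O+])(<-[P:8](C)(CC[NH:7]1CC[P:4]2(C)C)C)<-[C-]#[O+]>>CN(c1ccccc1)[C@]12CCC[C@H](C1)C[C@@H:3]([O-:5])C2.[Mn+:1]<-1<-2(<-[P:8](CC[NH:7]1CC[P:4]2(C)C)(C)C)(<-[C-]#[O+])<-[C-]#[O+]`. The step is the shift of a hydride from a pincer complex of manganese to a carbonyl group, as far as the ion pair. In the drawing C3-H1 forms while Mn1-H1 breaks. Behind the energies and structures stands the neural network potential OrbMol v2. At the start Mn1 carries two carbon monoxide ligands and an amine pincer with two dimethylphosphino arms. Mn1 also holds H1, N7 carries H7, and O5 sits on C3. At the start the two drawn molecules make up one complex.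

The forecaster was given the drawing, the kind of step, the method and a note on the starting form, and no number. The forecaster judged the hydride on Mn1 strongly activated by an electron-rich metal, and it mistakenly reasoned that the carbon monoxide ligands, as good acceptors, let the metal tolerate losing it, when that help in fact comes from the phosphine and amine donors. It rated the unconjugated ketone at C3 moderately electrophilic, with its approach somewhat hindered by the ring faces and the anilino group remote. It looked to H7 on N7 for the key assistance, a hydrogen bond to O5 that strengthened as charge built on oxygen. It reasoned that separating charge in the gas phase costs energy, repaid only by the attraction within the pair and that hydrogen bond, and it placed the product uphill of the starting complex, though not far. It judged the saddle late, only modestly above the ion pair, and it expected Mn1-H1 stretched well beyond its usual length with C3-H1 still unfinished.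

The complex was taken as a singlet throughout. OrbMol v2 imitates ωB97M-V/def2-TZVPD, and a small network trained at this level on like steps corrected its electronic energies. The electronic energies hold no zero-point energy, and a hydrogen moves in this step. Gas-phase electronic energy is meant, counted from the starting form. We find a saddle point 10.6 kcal/mol above the start. Just one starting conformer and arrangement of the partners was followed. The forecast of 14.0 kcal/mol for the barrier lay 3.4 kcal/mol too high. The second minimum sits 7.4 kcal/mol above the first. The guess for the end minus the start, 8.0 kcal/mol, ended up 0.6 kcal/mol too high.

We turn to the moving hydrogen first. C3-H1 is 1.63 Å at the top, and the guess of 1.45 Å for C3-H1 at the saddle ended up 0.18 Å too short. Mn1-H1 is 1.72 Å at the top, and the guess for Mn1-H1 in the transition structure, 1.80 Å, was 0.08 Å too long. At the top the angle Mn1-H1-C3 comes to 151°. Then we look past the moving hydrogen. O5···H7 is 1.78 Å at the top, and N7-H7 is 1.03 Å at the top. At the top O5-C3 stands at 1.25 Å. Mn1-N7 is 2.14 Å at the top, and at the top Mn1-P4 stands at 2.24 Å. At the top Mn1-P8 is 2.28 Å.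

We end on the last structure. The drawing omits it, but at the end H1 is still held by Mn1 as well. H7 stays on N7, and at the end it holds O5 in an ion pair, and its own move was not followed. No bond lengths are given for the start and the end, as too few were checked.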